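Read from the drawing, the step is `[CH:3]#[N+:7][CH2-:1].CC(=O)N[C:2](C)=[CH2:4]>>CC(=O)N[C@@:2]1(C)[CH2:1][N:7]=[CH:3][CH2:4]1`. As drawn, from left to right, this step is a 1,3-dipolar cycloaddition of a nitrile ylide to an alkene.

Which groups sit at the reacting atoms? In the nitrile ylide, C1 is a methylene end with a formal negative charge, bonded to N7, which bears a formal positive charge. C3 carries a single hydrogen and is triply bonded to N7. In the alkene, C4 is a methylene end, and C2 bears a methyl group and the nitrogen of an acetamido group.

Which bonds change? Two bonds form. C3-C4 joins the hydrogen-bearing end of the ylide to the methylene end of the alkene, and C1-C2 joins the methylene end of the ylide to the substituted alkene carbon. C4-C2 drops to a single bond.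

What does the product look like? It is a five-membered ring of C2, C1, N7, C3 and C4, with a double bond between N7 and C3 and no formal charges. C2 is now a stereocentre, bonded to C1, C4, the methyl group and the acetamido nitrogen.

Every structure stays as optimised in the gas phase; a solvent model changes the energy alone; barriers are heights above the separated molecules; every barrier here is an electronic energy at B3LYP-D3(BJ)/def2-SVP. From the gas phase to a conductor-like polarizable continuum model of acetonitrile this step's barrier goes from 7.0 kcal/mol to 10.1 kcal/mol, and the shift is +3.1 kcal/mol. Among the steps counted for the class, 166 in all, this change of medium moves the barrier by +1.8 kcal/mol in the median; +0.8 kcal/mol to +2.7 kcal/mol covers eight of ten steps; this step, itself counted, lies above that span. As for a further step of this class, the barrier in the conductor-like model of acetonitrile is estimated as the one in the gas phase plus 1.8 kcal/mol, plus or minus 1.0 kcal/mol, the span's greatest distance from the median; such a margin leaves the continuum model's own error aside; with 1.0 kcal/mol of margin on 1.8 kcal/mol, eight cases of ten share the sign of the shift, while its size runs from +0.8 kcal/mol to +2.7 kcal/mol. Worked through for this step, 7.0 kcal/mol plus 1.8 kcal/mol equals 8.8 kcal/mol; the calculation in the conductor-like model of acetonitrile gives 10.1 kcal/mol, a distance of 1.3 kcal/mol, outside the margin; the barrier in the gas phase, left as it is, lies 3.1 kcal/mol from the value computed in the conductor-like model of acetonitrile.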